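`C[C:3]1=[N+:5]([O-:8])CCC1.C/[CH:6]=[CH:9]\OC(F)(F)F`

C3-C9 and O8-C6 are the two bonds that have to be made in `C[C:3]1=[N+:5]([O-:8])CCC1.C/[CH:6]=[CH:9]\OC(F)(F)F>>C[C@@:3]12CCC[N:5]1[O:8][C@H:6](C)[C@@H:9]2OC(F)(F)F`. Nothing drawn is broken outright: C3-N5 drops to a single bond, and C9-C6 drops to a single bond. As drawn, from left to right, this step is a 1,3-dipolar cycloaddition of a nitrone to an alkene.

Which atoms meet? In the five-membered ring of `C[C:3]1=[N+:5]([O-:8])CCC1`, C3 carries a methyl group and a double bond to N5, and N5 bears O8. In `C/[CH:6]=[CH:9]\OC(F)(F)F`, C6 carries a methyl group and C9 carries the trifluoromethoxy group. The new bonds join C3 to the carbon with the trifluoromethoxy group and O8 to the carbon with the methyl group.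

Where was the saddle point found? It was optimised at B3LYP-D3(BJ)/def2-SVP, as were the minima on both sides. At that saddle point the reacting atoms form a ring of five atoms, and the transition state is endo. Every other level named below is a single-point energy on those same structures.

How high is the barrier at the level of the geometry? Unless the sentence names something else, read every energy as electronic energy at B3LYP-D3(BJ)/def2-SVP in the gas phase and every barrier as measured from the separated molecules. For this saddle point the calculation finds a barrier of 8.9 kcal/mol above the separated molecules, in electronic energy at B3LYP-D3(BJ)/def2-SVP in the gas phase.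

What do the other levels give for the same saddle point? The next three levels share a functional name and differ in basis set. The first of the three yields a barrier of 10.0 kcal/mol above the separated molecules, in electronic energy at M06-2X/6-31G(d)//B3LYP-D3(BJ)/def2-SVP in the gas phase. The second yields a barrier of 12.3 kcal/mol above the separated molecules, in electronic energy at M06-2X/6-311+G(d,p)//B3LYP-D3(BJ)/def2-SVP in the gas phase. The third comes out with a barrier of 15.7 kcal/mol above the separated molecules, in electronic energy at M06-2X/def2-TZVP//B3LYP-D3(BJ)/def2-SVP in the gas phase. A different functional on that last basis set yields a barrier of 14.1 kcal/mol above the separated molecules, in electronic energy at PBE0-D3(BJ)/def2-TZVP//B3LYP-D3(BJ)/def2-SVP in the gas phase. The final level pairs a further functional with the basis set of the geometry, and there the step has a barrier of 10.6 kcal/mol above the separated molecules, in electronic energy at ωB97X-D/def2-SVP//B3LYP-D3(BJ)/def2-SVP in the gas phase.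

What do the same levels say about the two ends of the path? Now the reaction energies, in the same order. The geometry's own level gives a reaction energy of -25.2 kcal/mol between the separate, relaxed molecules of the two sides, in electronic energy at B3LYP-D3(BJ)/def2-SVP in the gas phase. The three levels with the shared functional name give a reaction energy of -36.0 kcal/mol between the separate, relaxed molecules of the two sides, in electronic energy at M06-2X/6-31G(d)//B3LYP-D3(BJ)/def2-SVP in the gas phase, then a reaction energy of -30.7 kcal/mol between the separate, relaxed molecules of the two sides, in electronic energy at M06-2X/6-311+G(d,p)//B3LYP-D3(BJ)/def2-SVP in the gas phase, then a reaction energy of -27.1 kcal/mol between the separate, relaxed molecules of the two sides, in electronic energy at M06-2X/def2-TZVP//B3LYP-D3(BJ)/def2-SVP in the gas phase. The remaining two levels give a reaction energy of -24.5 kcal/mol between the separate, relaxed molecules of the two sides, in electronic energy at PBE0-D3(BJ)/def2-TZVP//B3LYP-D3(BJ)/def2-SVP in the gas phase and a reaction energy of -32.0 kcal/mol between the separate, relaxed molecules of the two sides, in electronic energy at ωB97X-D/def2-SVP//B3LYP-D3(BJ)/def2-SVP in the gas phase.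

How far does each barrier stand from the one at the level of the geometry? The answer comes level by level, in the order used above. To begin, going from B3LYP-D3(BJ)/def2-SVP to M06-2X/6-31G(d)//B3LYP-D3(BJ)/def2-SVP, in electronic energy in the gas phase, raises the barrier, counted from the separated molecules, by 1.1 kcal/mol. Next, going from B3LYP-D3(BJ)/def2-SVP to M06-2X/6-311+G(d,p)//B3LYP-D3(BJ)/def2-SVP, in electronic energy in the gas phase, raises the barrier, counted from the separated molecules, by 3.4 kcal/mol. For the third of that group, going from B3LYP-D3(BJ)/def2-SVP to M06-2X/def2-TZVP//B3LYP-D3(BJ)/def2-SVP, in electronic energy in the gas phase, raises the barrier, counted from the separated molecules, by 6.8 kcal/mol. Turning to the other functional on the same basis set, going from B3LYP-D3(BJ)/def2-SVP to PBE0-D3(BJ)/def2-TZVP//B3LYP-D3(BJ)/def2-SVP, in electronic energy in the gas phase, raises the barrier, counted from the separated molecules, by 5.2 kcal/mol. Finally, going from B3LYP-D3(BJ)/def2-SVP to ωB97X-D/def2-SVP//B3LYP-D3(BJ)/def2-SVP, in electronic energy in the gas phase, raises the barrier, counted from the separated molecules, by 1.7 kcal/mol.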